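On seeing `n1nn([CH2:4][C@:8]([O:9][C:2](=[O:7])C)(C)C(Nc2cc(C(F)(F)F)c(cc2)C#N)=O)c(-c2ccc(cc2)F)n1>>[OH:7][C:2](C)=[O:9].n1nc(-c2ccc(cc2)F)n(/[CH:4]=[C:8](\C)C(Nc2cc(C(F)(F)F)c(C#N)cc2)=O)n1`, the forecaster expected cleavage of O9-C8 to run ahead of proton transfer from C4. As drawn, the step is a loss of acetic acid from an acetate. In the reactant, O9 links the acetyl carbon C2 to C8, and C8 also bears a methyl group, the anilide carbonyl and C4. C4 carries H4 and a nitrogen of the tetrazole ring. Between the two sides O7-H4 forms, O9-C8 and C4-H4 break, C2-O9 and C8-C4 rise to double bonds, and C2-O7 drops to a single bond.

The forecaster reasoned that C8 would carry partial positive charge and that the leaving acetate would carry partial negative charge. It thought that a tertiary centre should favour this. The forecaster argued that the anilide carbonyl on C8 would destabilise cationic character and raise the barrier. It reasoned that the aryl ring with its cyano and trifluoromethyl groups would strengthen that pull slightly. Against this, the forecaster reasoned that the tetrazole nitrogen on C4 would make H4 more acidic and proton removal easier. The forecaster thought that the acidic amide hydrogen could make a weak contact with the developing acetate oxygens in the gas phase. That contact should give a little stabilisation. It assumed that only a few rotors would be frozen, so the free energy barrier should lie close to the enthalpy barrier. From these effects the forecaster inferred a single value for the barrier. At the transition state O9-C8 should be the more stretched of the two breaking bonds. C4-H4 should be stretched to a moderate degree, with the proton placed between C4 and O7.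

A neural network potential named OrbMol v2 yielded energies and geometries. The potential approximates ωB97M-V with def2-TZVPD. A small network taught on like steps at the potential's target DFT level adjusted the electronic energies and left the geometries unchanged. Counting starts at the path's first minimum, with gas-phase free energy (low modes after Grimme, at 298 K and 1 atm). The step costs a 41.3 kcal/mol barrier. The blind guess of 42.0 kcal/mol for the barrier lies 0.7 kcal/mol over the calculated value. For the step as a whole the calculation shows an energy change of 2.8 kcal/mol between the two end minima, where the products remain together as one complex. The barrier comes from a single initial conformer.

The structure of the saddle point comes next, and the Wiberg bond orders were taken from GFN2-xTB. The bond to the migrating hydrogen on the acetate side stands at an O7-H4 bond order of 0.38 at the transition state, beside a C8-C4 bond order of 1.31. Around the acetate carbon the saddle point has a C2-O7 bond order of 1.41 and a C2-O9 bond order of 1.43. The two breaking bonds show an O9-C8 bond order of 0.33 and a C4-H4 bond order of 0.44.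

The lengths complete this description. The saddle point has O7-H4 of length 1.27 Å in the transition structure, and the product has an O7-H4 distance of 0.97 Å at the path's product end. For the carbon-oxygen bond, the optimised reactant has O9-C8 at 1.44 Å in the path's first minimum, set beside an O9-C8 distance of 2.02 Å at the saddle. The forecast of 2.15 Å for O9-C8 is 0.13 Å longer than the calculated value. For the carbon-hydrogen bond, the reactant has C4-H4 of length 1.09 Å at the start of the path, set beside a C4-H4 distance of 1.33 Å in the transition structure. The forecast of 1.32 Å for C4-H4 is 0.01 Å shorter than the calculated value. Not drawn is a hydrogen bond at all three points, from a hydrogen on nitrogen to O9. The thermal terms come from the uncorrected potential.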